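How high is the barrier for `C[Si](C)(C)Oc1cc[c:6](-[c:7]2[n:1][o:9][c:2](=O)[o:3]2)o1>>C[Si](C)(C)Oc1cc[c:6]([N:1]=[C:7]=[O:3])o1.O=[C:2]=[O:9]`, and how far does that number differ from level to level?

Start with the bonds. One bond has to form, C6-N1, and three have to break: C6-C7, N1-O9 and C2-O3. In the reactant C6 carries the five-membered ring of C7, N1, O9, C2 and O3, and C2 bears a carbonyl oxygen outside that ring. On the product side C6 is bonded to N1, N1 to C7 and C7 to O3, and C2 and O9 stand in carbon dioxide. C7-O3 rises to a double bond, and O9-C2 rises to a double bond as well.

As drawn, from left to right, this step is a loss of carbon dioxide from a dioxazolone to an isocyanate (the Lossen type).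

Here is what we have to work with: the saddle point and the minima on both sides were optimised at B3LYP-D3(BJ)/def2-SVP, and each other level is a single point on those geometries. What barrier comes out at the level where the geometry was found? What does each other level give for the barrier and the reaction energy, and what is its shift against that first value?

Unless something else is named, an energy here is an electronic energy at B3LYP-D3(BJ)/def2-SVP in the gas phase and a barrier is counted from the reactant at its lowest located minimum. The path from the reactant to the saddle point carries a barrier of 38.0 kcal/mol in electronic energy above the reactant at its lowest located minimum at B3LYP-D3(BJ)/def2-SVP in the gas phase. Across the whole step the calculation gives a -39.1 kcal/mol reaction energy in electronic energy between the separate, relaxed molecules of the two sides at B3LYP-D3(BJ)/def2-SVP in the gas phase.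

Now take B3LYP/def2-SVP. On the same structures we get a barrier of 38.0 kcal/mol in electronic energy above the reactant at its lowest located minimum at B3LYP/def2-SVP//B3LYP-D3(BJ)/def2-SVP in the gas phase. Set against B3LYP-D3(BJ)/def2-SVP, B3LYP/def2-SVP//B3LYP-D3(BJ)/def2-SVP moves the barrier, counted from the reactant at its lowest located minimum, by 0.0 kcal/mol: the two values count as about the same; both barriers are in electronic energy in the gas phase. For the whole step this single point yields a -42.5 kcal/mol reaction energy in electronic energy between the separate, relaxed molecules of the two sides at B3LYP/def2-SVP//B3LYP-D3(BJ)/def2-SVP in the gas phase.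

A different basis set comes in with B3LYP/6-31G(d). Its single point yields a barrier of 36.3 kcal/mol in electronic energy above the reactant at its lowest located minimum at B3LYP/6-31G(d)//B3LYP-D3(BJ)/def2-SVP in the gas phase. Set against B3LYP-D3(BJ)/def2-SVP, B3LYP/6-31G(d)//B3LYP-D3(BJ)/def2-SVP lowers the barrier, counted from the reactant at its lowest located minimum, by 1.7 kcal/mol; both barriers are in electronic energy in the gas phase. The whole step then comes out with a -37.2 kcal/mol reaction energy in electronic energy between the separate, relaxed molecules of the two sides at B3LYP/6-31G(d)//B3LYP-D3(BJ)/def2-SVP in the gas phase.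

Three levels remain, and we take them one at a time. With PBE0-D3(BJ)/def2-TZVP the saddle point carries a barrier of 41.8 kcal/mol in electronic energy above the reactant at its lowest located minimum at PBE0-D3(BJ)/def2-TZVP//B3LYP-D3(BJ)/def2-SVP in the gas phase. Set against B3LYP-D3(BJ)/def2-SVP, PBE0-D3(BJ)/def2-TZVP//B3LYP-D3(BJ)/def2-SVP raises the barrier, counted from the reactant at its lowest located minimum, by 3.8 kcal/mol; both barriers are in electronic energy in the gas phase. The whole step has a -34.5 kcal/mol reaction energy in electronic energy between the separate, relaxed molecules of the two sides at PBE0-D3(BJ)/def2-TZVP//B3LYP-D3(BJ)/def2-SVP in the gas phase.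

Next is M06-2X/6-311+G(d,p), which yields a barrier of 43.8 kcal/mol in electronic energy above the reactant at its lowest located minimum at M06-2X/6-311+G(d,p)//B3LYP-D3(BJ)/def2-SVP in the gas phase. Set against B3LYP-D3(BJ)/def2-SVP, M06-2X/6-311+G(d,p)//B3LYP-D3(BJ)/def2-SVP raises the barrier, counted from the reactant at its lowest located minimum, by 5.8 kcal/mol; both barriers are in electronic energy in the gas phase. For the whole step we have a -40.2 kcal/mol reaction energy in electronic energy between the separate, relaxed molecules of the two sides at M06-2X/6-311+G(d,p)//B3LYP-D3(BJ)/def2-SVP in the gas phase.

The list closes with ωB97X-D/def2-SVP, and there the saddle point carries a barrier of 45.8 kcal/mol in electronic energy above the reactant at its lowest located minimum at ωB97X-D/def2-SVP//B3LYP-D3(BJ)/def2-SVP in the gas phase. Set against B3LYP-D3(BJ)/def2-SVP, ωB97X-D/def2-SVP//B3LYP-D3(BJ)/def2-SVP raises the barrier, counted from the reactant at its lowest located minimum, by 7.8 kcal/mol; both barriers are in electronic energy in the gas phase. The whole step comes out with a -38.4 kcal/mol reaction energy in electronic energy between the separate, relaxed molecules of the two sides at ωB97X-D/def2-SVP//B3LYP-D3(BJ)/def2-SVP in the gas phase.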